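`C1CC1[N+:5](=[CH2:8])[O-:9].C[C:3]#[C:7]c1ccc(F)cc1`

Two bonds have to be made, C8-C3 and O9-C7, and the reaction as drawn is `C1CC1[N+:5](=[CH2:8])[O-:9].C[C:3]#[C:7]c1ccc(F)cc1>>C[C:3]1=[C:7](c2ccc(F)cc2)[O:9][N:5](C2CC2)[CH2:8]1`. Nothing is drawn as breaking outright. What goes with the two new bonds is a change in what is already there: C8-N5 drops to a single bond, and C3-C7 goes from the triple bond of the alkyne to the double bond of the ring.

Take the partners one at a time. In `C1CC1[N+:5](=[CH2:8])[O-:9]` the nitrogen N5 carries the cyclopropyl group and the formal positive charge, O9 carries the formal negative charge, and C8 is a methylene end doubly bonded to N5. In `C[C:3]#[C:7]c1ccc(F)cc1` the triple bond has two different ends: C3 carries a methyl group, and C7 carries a benzene ring with fluorine opposite the point of attachment. Those two ends are what a synthetic chemist checks in the drawing: the methylene end C8 is joined to the methyl-bearing C3, and O9 to the aryl-bearing C7. The product `CC1=C(c2ccc(F)cc2)ON(C2CC2)C1` has a ring of five atoms with the nitrogen and the oxygen side by side. The cyclopropyl group stays on the nitrogen, and the ring's carbon-carbon double bond carries the methyl group and the aryl ring.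

As drawn, from left to right, this step is a 1,3-dipolar cycloaddition of a nitrone to an alkyne.

Here the level is B3LYP-D3(BJ)/def2-SVP in the gas phase, energies are told in electronic energy and a barrier is measured from the complex of the two partners, save where something else is named. For the bonds, bond orders are Wiberg bond orders in the IAO basis.

The atoms to watch on the way up are C8 and C3 on one side, O9 and C7 on the other. 26% into the stretch of the path in which the bonds change, the electronic energy at B3LYP-D3(BJ)/def2-SVP in the gas phase stands at 16.3 kcal/mol above the complex of the two partners; C8-C3 is 2.27 Å long (bond order 0.22), O9-C7 is 2.35 Å long (0.15).

Where does the transition state lie? 38% of the stretch of the path in which the bonds change lies before the transition state. For anyone planning this reaction, the height of that point is the figure to look at. Its height comes out as a barrier of 17.8 kcal/mol above the complex of the two partners, in electronic energy at B3LYP-D3(BJ)/def2-SVP in the gas phase. Right beside it stands a barrier of 20.8 kcal/mol above the complex of the two partners, in electronic energy at ωB97M-V/def2-TZVP//B3LYP-D3(BJ)/def2-SVP in the gas phase.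

Is that transition state early or late? Early or late is judged here by the bond orders: on average the two forming bonds have come 32% of their way at the transition state (early under 40%, late over 60%), which makes it early; the place on the way, in per cent of the stretch, is a second measure.

Do C8-C3 and O9-C7 change together or one after the other? Along the path C8-C3 changes before O9-C7. C8-C3 reaches half of its change at 44% of the stretch of the path in which the bonds change, and O9-C7 reaches half of its change at 62% of that stretch. The path runs in one stage.

On the far side of the transition state the pairs to look at are again C8 with C3 and O9 with C7. 77% into the stretch of the path in which the bonds change, the electronic energy at B3LYP-D3(BJ)/def2-SVP in the gas phase stands at 3.9 kcal/mol below the complex of the two partners; C8-C3 is 1.58 Å long (bond order 0.91), O9-C7 is 1.82 Å long (0.68). The point at 77% of that stretch is not the path's end: its energy stands 32.5 kcal/mol above the minimum at the product end of the path. The calculation gives a reaction energy of -36.4 kcal/mol between the minima at the two ends of the path, in electronic energy at B3LYP-D3(BJ)/def2-SVP in the gas phase.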